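`COc1cc[c:3](-[c:5]2[n:4][o:9][c:1](=O)[o:7]2)o1>>COc1cc[c:3]([N:4]=[C:5]=[O:7])o1.O=[C:1]=[O:9]`

`O=[c:1]1[o:9][n:4][c:5](-[c:3]2ccc(C(F)(F)F)o2)[o:7]1>>O=[C:1]=[O:9].FC(F)(F)c1cc[c:3]([N:4]=[C:5]=[O:7])o1`

The pair shown is made of two reactions of a single class: from left to right as drawn, a loss of carbon dioxide from a dioxazolone to an isocyanate (the Lossen type) each time.

Common to the methoxy member and the trifluoromethyl member is the reacting unit of the left-hand side: a five-membered ring of C5, N4, O9, C1 and O7, with a carbonyl oxygen on C1, joined through C5 to C3 of a furan ring. Each left-hand side is this one molecule. Each right-hand side holds two molecules: a furan whose C3 carries the isocyanate group of N4, C5 and O7, and carbon dioxide, made up of C1, O9 and the carbonyl oxygen of the left-hand side. The five-membered ring is gone on the right-hand side.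

In both members, the right-hand side has one bond that the left-hand side lacks: C3-N4 forms. Three bonds are lost: C3-C5 breaks, N4-O9 breaks and C1-O7 breaks. As drawn, C5-O7 rises to a double bond, and O9-C1 rises to a double bond.

The one group that is changed is the substituent on the furan ring: a methoxy group in the methoxy member, a trifluoromethyl group in the trifluoromethyl member. On both sides of each reaction, it stands on the ring carbon that shares the furan oxygen with C3. The bonds of that carbon stay as drawn, and the furan oxygen lies between it and C3, which places the group further off from the atoms whose bonds change.

One definition serves both members: right-hand side less left-hand side, taken between the separate, relaxed molecules of the two sides; the four reaction energies are computed at B3LYP-D3(BJ)/def2-SVP for the gas phase; which member has the lower, that is the more negative, reaction energy is said only for differences above 1.0 kcal/mol; the four numbers rest on the structures optimised at B3LYP-D3(BJ)/def2-SVP, on which the harmonic frequencies are computed at the same level; the conditions behind a free energy are an ideal gas at 1 atm for each molecule, and 298.15 K; two product molecules have more free motion than the one reactant had, and only the free energy counts that gain of entropy. In electronic energy the reaction energy of the methoxy member is -40.7 kcal/mol and that of the trifluoromethyl member -45.2 kcal/mol; the two differ by 4.5 kcal/mol, with the trifluoromethyl member the lower. In free energy, -54.3 kcal/mol is computed as the reaction energy of the methoxy member, -59.1 kcal/mol as that of the trifluoromethyl member: the trifluoromethyl member is lower in reaction energy by 4.8 kcal/mol. The trifluoromethyl member's reaction energy less the methoxy member's equals the energy of an exchange on paper, in which the trifluoromethyl member's reaction runs forwards and the methoxy member's backwards. From electronic energy to free energy, -13.6 kcal/mol is the shift of the methoxy member's reaction energy and -13.9 kcal/mol that of the trifluoromethyl member's; the difference was -4.5 kcal/mol and becomes -4.8 kcal/mol: a change of 0.3 kcal/mol. Within the class (269 counted pairs from 190 reactions), by size, reaction energies shift by 14.1 kcal/mol in the median and differences change by 0.3 kcal/mol; eight in ten differences change by no more than 0.6 kcal/mol; a lower member can be named in electronic energy in 104 pairs: in free energy the same member is lower in 93, the other in none, and the call is too close in 11; this pair is part of that count. Given a further pair from this class, no correction is applied: the difference in electronic energy is taken over in free energy, and eight times out of ten that misses by 0.6 kcal/mol or less; in 93 of the 104 ranked pairs the lower member stays the same; for a single reaction energy the median shift is 14.1 kcal/mol, two times the difference's 0.3 kcal/mol or more; whether the harmonic treatment is right in itself, these counts do not say. The rule, applied to this pair, misses by 0.3 kcal/mol, within the 0.6 kcal/mol allowed; the ranking is the same both times: the trifluoromethyl member lies lower in electronic energy and in free energy.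

How often such an estimate holds was counted on some computed cases of the class; for further cases it may hold less often.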